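Groups, read straight off the drawing: `C/[C:4](C1OCCO1)=[S+:7]\[O-:3].OC[C:9]#[CH:2]>>C[C@:4]1(C2OCCO2)[S:7][O:3][CH:2]=[C:9]1CO`. The left-hand molecule is a sulfine. C4 carries a methyl group and a dioxolane ring, attached through the ring carbon that lies between the two ring oxygens; that carbon bears one hydrogen of its own. C4 is double-bonded to S7, and S7, with its formal plus charge, is bonded to O3, with its formal minus charge, leaving C4 and O3 as the two ends of the three-atom dipole. The right-hand molecule is propargyl alcohol, a terminal alkyne. C9 carries the hydroxymethyl group, whose oxygen is one carbon away from C9, and C2 carries one hydrogen. Two bonds form: C4-C9 joins the carbon end of the dipole to the substituted alkyne carbon, and O3-C2 joins the oxygen end to the terminal alkyne carbon. At the same atoms, C4-S7 drops to a single bond and C9-C2 drops to a double bond. New in the product is a neutral ring of five atoms, C4, S7, O3, C2 and C9, in which C4 is a stereocentre with four single bonds and C2 bears O3 and its hydrogen.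

Of this reaction's class 36 reactions are computed by us and summarised on a card (the numbers of one class's reactions, counted together); each is, as drawn, a 1,3-dipolar cycloaddition of a sulfine (a thiocarbonyl oxide) to an alkyne; without exception they pair a thiocarbonyl S-oxide with a terminal alkyne; of each the card counts the path that bonds the substituted carbon of the alkyne to the carbon end of the dipole. Energies are electronic energies at ωB97M-V/def2-TZVP//B3LYP-D3(BJ)/def2-SVP in the gas phase; a barrier counts from the separated molecules. From 17.3 kcal/mol to 25.4 kcal/mol run the middle eight tenths of the card's barriers; the median of all is 22.4 kcal/mol. The card's test on itself: each member is left out in turn and given the median of the others; the mean absolute error is 3.2 kcal/mol, and 31% of the estimates lie within two kcal/mol. The other members' median gives this reaction 21.8 kcal/mol. The calculation on this reaction itself puts the barrier at 23.9 kcal/mol. Among the card's barriers this one lies inside the span that holds eight of ten. The estimate came out 2.1 kcal/mol too low, a miss smaller than the card's mean error of 3.2 kcal/mol. At the saddle point, the card has C4-C9 between 2.26 Å and 2.40 Å in eight of ten reactions and estimates 2.32 Å; calculated: 2.25 Å; the card has O3-C2 between 1.99 Å and 2.11 Å in eight of ten reactions and estimates 2.05 Å; calculated: 2.13 Å.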